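Look at the two molecules before anything else. In `[H]/[N:1]=[C:9](\N)[C:8]#[C:3]C` the imine nitrogen N1 carries one hydrogen and is doubly bonded to C9. That same C9 bears an amino group and is joined to the alkyne carbon C8. The triple bond runs from C8 to C3, and C3 carries a methyl group. The partner is methane, `[CH4:4]`, with carbon C4 and the hydrogen H4 that will move.

What has to happen to reach `C[C:3](=[C:8]=[C:9](N)[NH2:1])[CH3:4]`? Two bonds form and one breaks. C4-C3 forms, which puts a second methyl group on C3. N1-H4 forms, which turns the imine nitrogen into a second amino group on C9. C4-H4 breaks. Along the chain, C9-N1 drops to a single bond, C9-C8 rises to a double bond, and the triple bond C3-C8 is drawn as a double bond in the product, an allene.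

Which atoms take part at the saddle point? Count them with me: N1, C9, C8, C3, C4, H4. At the saddle point these reacting atoms form a ring of six.

Now the questions you cannot settle by looking. How high is the barrier for splitting a bond of methane across this chain? And how does the number differ from one level to another? A convention comes before any energy: barriers are counted from the separated molecules; unless something else is named they are given in electronic energy, in the gas phase, at B3LYP-D3(BJ)/def2-SVP.

For this step the calculation finds a 52.0 kcal/mol barrier in electronic energy above the separated molecules at B3LYP-D3(BJ)/def2-SVP in the gas phase. What do the single points give? You get a 59.8 kcal/mol barrier in electronic energy above the separated molecules at M06-2X/def2-TZVP//B3LYP-D3(BJ)/def2-SVP in the gas phase. Against the geometry's own level, in electronic energy in the gas phase, the change from B3LYP-D3(BJ)/def2-SVP to M06-2X/def2-TZVP//B3LYP-D3(BJ)/def2-SVP raises the barrier, counted from the separated molecules, by 7.8 kcal/mol. The remaining level yields a 59.4 kcal/mol barrier in electronic energy above the separated molecules at ωB97M-V/def2-TZVP//B3LYP-D3(BJ)/def2-SVP in the gas phase. And its shift? In electronic energy in the gas phase, the change from B3LYP-D3(BJ)/def2-SVP to ωB97M-V/def2-TZVP//B3LYP-D3(BJ)/def2-SVP raises the barrier, counted from the separated molecules, by 7.4 kcal/mol.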